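Which bonds have to be made and broken in `O=[C:8]=[CH:5]/[CH:2]=[C:3](/c1ccccc1F)[CH:9]=[CH2:1]>>O=[C:8]1[CH2:1][CH:9]=[C:3](c2ccccc2F)[CH:2]=[CH:5]1`, and what correction does the reaction energy of this step take?

As drawn, from left to right, this step is a six-electron ring closure of a dienylketene to a cyclohexa-2,4-dienone.

One new bond has to be made, C8-C1, and no pair of atoms bonded on the left is parted on the right. C8-C5 drops to a single bond, as do C2-C3 and C9-C1. C5-C2 rises to a double bond, and C3-C9 rises to a double bond as well.

The molecule on the left is an open chain with a ketene unit at one end and a vinyl group at the other. C8 is the ketene carbon and bears the oxygen; C1 is the methylene end of the vinyl group and bears two hydrogens. The new bond joins these two chain ends. C3, inside the chain, carries a fluorophenyl group whose fluorine stands on the ring carbon next to the point of attachment.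

The molecule on the right is a single six-membered carbon ring, apart from the fluorophenyl group, with a ketone group and two ring double bonds. In it, C8 is the carbonyl carbon, and C1 is the one ring atom with two hydrogens and no double bond.

Both reaction energies are taken between the minima at the two ends of the path, the reactant side's energy being taken off the product side's; throughout this class one molecule becomes another; everything here is at B3LYP-D3(BJ)/def2-SVP in the gas phase, the geometries and harmonic frequencies too; 298.15 K, every species an ideal gas at 1 atm.

A correction of +2.7 kcal/mol leads from this step's reaction energy of -28.7 kcal/mol in electronic energy to -26.0 kcal/mol in free energy.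

+1.6 kcal/mol is the entropy term by itself: with the count of molecules unchanged, translation carries over and rotation nearly so; zero-point energy and thermal enthalpy make up the other +1.1 kcal/mol of the correction.

Over 550 computed steps of every class in which one molecule becomes another (up to 23 non-hydrogen atoms), around a median of +0.7 kcal/mol, four in five of the corrections lie from -1.8 kcal/mol to +3.6 kcal/mol; where no class is known, add 0.7 kcal/mol to the electronic reaction energy and keep a margin of 2.9 kcal/mol.

Narrowed to this class (67 counted steps) the median correction is +2.8 kcal/mol and four in five fall between +2.4 kcal/mol and +3.3 kcal/mol; the step told here stands inside that range.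

The class's rule gives a further step's reaction energy in free energy as its electronic reaction energy plus 2.8 kcal/mol, give or take 0.5 kcal/mol, as far as that range reaches from the median; neither margin says how accurate a reaction energy is at this level: each measures the spread of the correction.

This step by the coarser rule: -28.0 kcal/mol, against -26.0 kcal/mol from the calculation, a gap of 2.0 kcal/mol, inside that rule's margin of 2.9 kcal/mol.

The class's rule, worked likewise: -28.7 kcal/mol plus 2.8 kcal/mol gives -25.9 kcal/mol, 0.1 kcal/mol from the computed -26.0 kcal/mol, inside the class's margin of 0.5 kcal/mol; here the class's rule comes nearer.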